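Two bonds have to be made and two broken in `CC(=O)N(C)[c:9]1nc[cH:1][n:8][n:7]1.c1csc([C:6]#[CH:3])c1>>CC(=O)N(C)[c:9]1nc[cH:1][cH:3][c:6]1-c1cccs1.[N:8]#[N:7]`: C9-C6 and C1-C3 form, while C9-N7 and N8-C1 break. In the drawn reactant, C9, N7, N8 and C1 all belong to one six-membered ring, with two further ring atoms between C9 and C1 on the other side. C9 carries the amide nitrogen, and C6 of the alkyne carries the thiophene ring. N7 and N8 stay bonded to each other and leave as dinitrogen. The amide nitrogen and the thiophene ring then stand on neighbouring atoms of a new six-membered ring. The step drawn here, read from left to right, is a Diels-Alder reaction of a triazine or pyridazine with an alkyne in which dinitrogen leaves in the same kinetic step. From the saddle point the path followed at this level leads down to the aromatic ring and dinitrogen and passes the bicyclic adduct's geometry without stopping at a minimum.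

The saddle point of this step and the minima on both sides were optimised at B3LYP-D3(BJ)/def2-SVP, the geometry's own level, and every other level here is a single point on those geometries. What does each change of level do to the barrier? How high does the saddle point lie above the separated molecules at each level? And what reaction energy does each level give for the two ends of the path? Unless something else is named, barriers are counted from the separated molecules and given in electronic energy, in the gas phase, at B3LYP-D3(BJ)/def2-SVP.

Take the dispersion term on its own: at B3LYP-D3(BJ)/def2-SVP, in electronic energy, the D3(BJ) dispersion term lowers the barrier, counted from the separated molecules, by 14.3 kcal/mol. The basis set is the next thing to vary: in electronic energy in the gas phase, the change from B3LYP-D3(BJ)/def2-SVP to B3LYP-D3(BJ)/def2-TZVP//B3LYP-D3(BJ)/def2-SVP raises the barrier, counted from the separated molecules, by 4.1 kcal/mol. Two further levels use that same basis set. For one of them, in electronic energy in the gas phase, the change from B3LYP-D3(BJ)/def2-SVP to PBE0-D3(BJ)/def2-TZVP//B3LYP-D3(BJ)/def2-SVP raises the barrier, counted from the separated molecules, by 1.6 kcal/mol. For the other, in electronic energy in the gas phase, the change from B3LYP-D3(BJ)/def2-SVP to ωB97X-D/def2-TZVP//B3LYP-D3(BJ)/def2-SVP raises the barrier, counted from the separated molecules, by 9.9 kcal/mol. The remaining level carries a basis set of its own: in electronic energy in the gas phase, the change from B3LYP-D3(BJ)/def2-SVP to M06-2X/6-311+G(d,p)//B3LYP-D3(BJ)/def2-SVP raises the barrier, counted from the separated molecules, by 6.8 kcal/mol.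

Now the barriers themselves, in that same order. The calculation starts from a barrier that comes to 14.3 kcal/mol above the separated molecules, in electronic energy at B3LYP-D3(BJ)/def2-SVP in the gas phase. Stripped of the dispersion term, the saddle point shows a barrier that comes to 28.6 kcal/mol above the separated molecules, in electronic energy at B3LYP/def2-SVP//B3LYP-D3(BJ)/def2-SVP in the gas phase. With the basis set changed, it has a barrier that comes to 18.4 kcal/mol above the separated molecules, in electronic energy at B3LYP-D3(BJ)/def2-TZVP//B3LYP-D3(BJ)/def2-SVP in the gas phase. Next in line stands a barrier that comes to 15.9 kcal/mol above the separated molecules, in electronic energy at PBE0-D3(BJ)/def2-TZVP//B3LYP-D3(BJ)/def2-SVP in the gas phase, and after it comes a barrier that comes to 24.2 kcal/mol above the separated molecules, in electronic energy at ωB97X-D/def2-TZVP//B3LYP-D3(BJ)/def2-SVP in the gas phase. The series closes with a barrier that comes to 21.1 kcal/mol above the separated molecules, in electronic energy at M06-2X/6-311+G(d,p)//B3LYP-D3(BJ)/def2-SVP in the gas phase.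

The two ends of the path remain. Between reactants and products the calculation places a -95.3 kcal/mol reaction energy between the separate, relaxed molecules of the two sides, in electronic energy at B3LYP-D3(BJ)/def2-SVP in the gas phase, and with the dispersion term taken out, a -87.3 kcal/mol reaction energy between the separate, relaxed molecules of the two sides, in electronic energy at B3LYP/def2-SVP//B3LYP-D3(BJ)/def2-SVP in the gas phase. The next two levels in the order carry a -95.4 kcal/mol reaction energy between the separate, relaxed molecules of the two sides, in electronic energy at B3LYP-D3(BJ)/def2-TZVP//B3LYP-D3(BJ)/def2-SVP in the gas phase and a -95.8 kcal/mol reaction energy between the separate, relaxed molecules of the two sides, in electronic energy at PBE0-D3(BJ)/def2-TZVP//B3LYP-D3(BJ)/def2-SVP in the gas phase. The series ends with a -97.2 kcal/mol reaction energy between the separate, relaxed molecules of the two sides, in electronic energy at ωB97X-D/def2-TZVP//B3LYP-D3(BJ)/def2-SVP in the gas phase and a -97.7 kcal/mol reaction energy between the separate, relaxed molecules of the two sides, in electronic energy at M06-2X/6-311+G(d,p)//B3LYP-D3(BJ)/def2-SVP in the gas phase.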